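`CC(C)/[C:5](=[CH:4]/[CH-:10][N+:9]#[C:2]C)[CH3:3]`

Let us begin with what sits where on the board. C5 carries an isopropyl group and a methyl group, and the carbon of that methyl group is C3, which holds H3. C5 is double-bonded to C4, a vinyl carbon with one hydrogen, and C4 is joined to C10, which also holds one hydrogen and carries the formal negative charge. C10 is bonded to N9, which has the formal positive charge, and N9 is triple-bonded to C2, which bears a second methyl group. The chain C3, C5, C4, C10, N9, C2 holds six atoms, with H3 sitting on one end of it.

Here is the reaction as we draw it: `CC(C)/[C:5](=[CH:4]/[CH-:10][N+:9]#[C:2]C)[CH3:3]>>CC(C)[C:5](/[CH:4]=[CH:10]\[N:9]=[CH:2]\C)=[CH2:3]`

As drawn, from left to right, this step is a [1,6] shift of hydrogen from a methyl group, cis to the dipole on the far carbon of the vinyl group, to the nitrile carbon of a C-vinyl nitrile ylide, giving a 2-azatriene.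

Reading the two sides against each other, we see H3 move from C3 to C2: H3-C3 breaks and H3-C2 forms. On the right-hand side, C3-C5 rises to a double bond, C4-C10 rises to a double bond, C5-C4 drops to a single bond, and N9-C2 drops to a double bond. N9-C10 is drawn single on both sides. The isopropyl group stays on C5, and the methyl group stays on C2.

We want to follow H3 along the path from C3 towards C2, and for that we need our conventions on the board. Here the level is B3LYP-D3(BJ)/def2-SVP in the gas phase, energies are told in electronic energy and a barrier is measured from the minimum at the reactant end of the path, save where something else is named. The charges are IAO charges and the bond orders are of Wiberg's kind, in the IAO basis.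

How close to C2 does H3 stand, and how close to C3, near the start of the stretch in which the bonds change? In the calculation, the point at 3% of the stretch of the path in which the bonds change has an electronic energy at B3LYP-D3(BJ)/def2-SVP in the gas phase of 4.5 kcal/mol above the minimum at the reactant end of the path, with 2.11 Å for H3-C2 (bond order 0.05), 1.11 Å for H3-C3 (0.89).

Where on that stretch does the transition state lie? The transition state is reached at 61% of the stretch of the path in which the bonds change.

How high does the saddle point stand above the reactant end? The calculation gives an 11.0 kcal/mol barrier in electronic energy above the minimum at the reactant end of the path at B3LYP-D3(BJ)/def2-SVP in the gas phase, and beside it stands a 13.5 kcal/mol barrier in electronic energy above the minimum at the reactant end of the path at ωB97M-V/def2-TZVP//B3LYP-D3(BJ)/def2-SVP in the gas phase.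

How much of their change in bond order have H3-C2 and H3-C3 made at that saddle point? The two forming and breaking bonds have made 43% of their change in bond order at the transition state, on average: by that measure (under 40% early, over 60% late) it is central; where it lies on the way, in per cent of the stretch, is another measure.

The path has a single stage.

And near the close of the stretch, how far is H3 from C3 and from C2? The calculation finds that the point at 99% of the stretch of the path in which the bonds change has an electronic energy at B3LYP-D3(BJ)/def2-SVP in the gas phase of 4.6 kcal/mol below the minimum at the reactant end of the path, with 1.10 Å for H3-C2 (bond order 0.87), 2.01 Å for H3-C3 (0.04).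

The point at 99% of that stretch is not the path's end: its energy stands 13.5 kcal/mol above the minimum at the product end of the path. The step has a reaction energy of -18.1 kcal/mol in electronic energy between the minima at the two ends of the path at B3LYP-D3(BJ)/def2-SVP in the gas phase.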